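Student: People quote several numbers for the barrier of this step, so which one is "the barrier"?

Tutor: Begin with the bonds, before any energy. In `COc1cccc([S@@:3](=O)[O:9][CH2:5][CH:6]=[CH2:1])c1>>COc1cccc([S@:3](=O)([CH2:1][CH:6]=[CH2:5])=[O:9])c1` the bond to be made is C1-S3 and the bond to be broken is C5-O9. The step drawn here, read from left to right, is a [2,3] rearrangement of an allyl sulfinate to an allyl sulfone. Read the two sides slowly. On the left, S3 carries the aryl ring with its methoxy group, one terminal oxygen and O9, and O9 holds the allyl chain through C5. On the right, S3 keeps the aryl ring and both oxygens, and the chain now hangs from its other end, C1. C1-C6 drops to a single bond, C6-C5 rises to a double bond, and O9-S3 rises to a double bond. At the transition state the reacting atoms S3, O9, C5, C6 and C1 form a ring of five atoms.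

Now the questions. How high is the saddle point of this rearrangement? From which starting point is that height counted? And what becomes of the height when one saddle point is evaluated at other levels?

For a height we need a convention: what follows is electronic energy at ωB97M-V/def2-TZVP on geometries from B3LYP-D3(BJ)/def2-SVP in the gas phase wherever nothing else is named, with each barrier counted from the reactant at its lowest located minimum. On that footing the step faces a barrier of 34.9 kcal/mol at ωB97M-V/def2-TZVP//B3LYP-D3(BJ)/def2-SVP in the gas phase, in electronic energy, above the reactant at its lowest located minimum.

Next, the starting point of the count. This is one molecule turning into another, and its path carries a barrier of 34.9 kcal/mol at ωB97M-V/def2-TZVP//B3LYP-D3(BJ)/def2-SVP in the gas phase, in electronic energy, above the minimum at the reactant end of the path.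

Then the level of theory. Take the same three structures and evaluate them again: with the saddle point and the minima on both sides kept as optimised at B3LYP-D3(BJ)/def2-SVP, the barrier in electronic energy above the reactant at its lowest located minimum in the gas phase comes to 33.6 kcal/mol at B3LYP-D3(BJ)/def2-SVP, 39.8 kcal/mol at M06-2X/6-311+G(d,p), 40.1 kcal/mol at M06-2X/6-31G(d), 29.3 kcal/mol at PBE0-D3(BJ)/def2-TZVP and 34.9 kcal/mol at ωB97M-V/def2-TZVP. Each of these can also be read as a shift against the level that made the geometries. Set against B3LYP-D3(BJ)/def2-SVP, M06-2X/6-311+G(d,p)//B3LYP-D3(BJ)/def2-SVP raises the barrier, counted from the reactant at its lowest located minimum, by 6.2 kcal/mol, both in electronic energy in the gas phase. Next to it, set against B3LYP-D3(BJ)/def2-SVP, M06-2X/6-31G(d)//B3LYP-D3(BJ)/def2-SVP raises the barrier, counted from the reactant at its lowest located minimum, by 6.5 kcal/mol, both in electronic energy in the gas phase. In the other direction, set against B3LYP-D3(BJ)/def2-SVP, PBE0-D3(BJ)/def2-TZVP//B3LYP-D3(BJ)/def2-SVP lowers the barrier, counted from the reactant at its lowest located minimum, by 4.3 kcal/mol, both in electronic energy in the gas phase.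

Where does the step lead, once the sulfone `C=CCS(=O)(=O)c1cccc(OC)c1` is reached? The step has a reaction energy of -12.3 kcal/mol at ωB97M-V/def2-TZVP//B3LYP-D3(BJ)/def2-SVP in the gas phase, in electronic energy, between the minima at the two ends of the path. The same path shows a reaction energy of 1.6 kcal/mol at B3LYP-D3(BJ)/def2-SVP in the gas phase, in electronic energy, between the minima at the two ends of the path.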